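Bond to break in `CCC(=O)c1ccc([N:2]2[CH2:7][C:3]2(C#N)C#N)cc1>>CCC(=O)c1ccc([N+:2](=[CH2:7])[C-:3](C#N)C#N)cc1`: C3-C7, and no bond is drawn as forming. Reading the left side: N2, C3 and C7 make a three-membered ring. C3 carries two cyano groups, C7 is a plain methylene carbon, and N2 carries a benzene ring with a propanoyl group in the para position. Reading the right side: the ring is open, the nitrogen is still attached to both carbons, and N2-C7 rises to a double bond. N2 ends up with a formal positive charge and C3 with a formal negative one.

As drawn, from left to right, this step is a ring opening of an aziridine to an azomethine ylide.

Note for later: the saddle point and the minima on both sides were optimised at B3LYP-D3(BJ)/def2-SVP, and every other level here is a single point on those structures. So, the open questions. How high is the barrier at the level that found the structures? What number does each of the other levels give? And what does each level say about the two ends of the step?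

Convention for these notes: barriers are counted from the reactant at its lowest located minimum; unless something else is named they are given in electronic energy, in the gas phase, at B3LYP-D3(BJ)/def2-SVP.

Start with the level that found the structures, where the ring opening has a barrier of 24.7 kcal/mol in electronic energy above the reactant at its lowest located minimum at B3LYP-D3(BJ)/def2-SVP in the gas phase. Same functional, other basis set: the calculation has a barrier of 25.2 kcal/mol in electronic energy above the reactant at its lowest located minimum at B3LYP-D3(BJ)/def2-TZVP//B3LYP-D3(BJ)/def2-SVP in the gas phase. Now a new functional, with a barrier of 33.5 kcal/mol in electronic energy above the reactant at its lowest located minimum at M06-2X/6-31G(d)//B3LYP-D3(BJ)/def2-SVP in the gas phase. Its second basis set comes with a barrier of 32.9 kcal/mol in electronic energy above the reactant at its lowest located minimum at M06-2X/def2-TZVP//B3LYP-D3(BJ)/def2-SVP in the gas phase. The last functional on my list has a barrier of 31.2 kcal/mol in electronic energy above the reactant at its lowest located minimum at ωB97X-D/def2-TZVP//B3LYP-D3(BJ)/def2-SVP in the gas phase.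

Now the two ends of the step, in the same order. The ring and the open form are separated by a reaction energy of -0.1 kcal/mol in electronic energy between the separate, relaxed molecules of the two sides at B3LYP-D3(BJ)/def2-SVP in the gas phase. Next on the list is a reaction energy of -0.9 kcal/mol in electronic energy between the separate, relaxed molecules of the two sides at B3LYP-D3(BJ)/def2-TZVP//B3LYP-D3(BJ)/def2-SVP in the gas phase. Then comes a reaction energy of 9.0 kcal/mol in electronic energy between the separate, relaxed molecules of the two sides at M06-2X/6-31G(d)//B3LYP-D3(BJ)/def2-SVP in the gas phase. After that I have a reaction energy of 7.2 kcal/mol in electronic energy between the separate, relaxed molecules of the two sides at M06-2X/def2-TZVP//B3LYP-D3(BJ)/def2-SVP in the gas phase. The list closes with a reaction energy of 6.1 kcal/mol in electronic energy between the separate, relaxed molecules of the two sides at ωB97X-D/def2-TZVP//B3LYP-D3(BJ)/def2-SVP in the gas phase.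

Last, the shifts of the barrier, each against the level that found the structures. For the other basis set with the same functional, in electronic energy in the gas phase, the change from B3LYP-D3(BJ)/def2-SVP to B3LYP-D3(BJ)/def2-TZVP//B3LYP-D3(BJ)/def2-SVP moves the barrier, counted from the reactant at its lowest located minimum, by 0.5 kcal/mol, which counts as about the same. Turning to the new functional, in electronic energy in the gas phase, the change from B3LYP-D3(BJ)/def2-SVP to M06-2X/6-31G(d)//B3LYP-D3(BJ)/def2-SVP raises the barrier, counted from the reactant at its lowest located minimum, by 8.9 kcal/mol. With its second basis set, in electronic energy in the gas phase, the change from B3LYP-D3(BJ)/def2-SVP to M06-2X/def2-TZVP//B3LYP-D3(BJ)/def2-SVP raises the barrier, counted from the reactant at its lowest located minimum, by 8.3 kcal/mol. And for the final entry, in electronic energy in the gas phase, the change from B3LYP-D3(BJ)/def2-SVP to ωB97X-D/def2-TZVP//B3LYP-D3(BJ)/def2-SVP raises the barrier, counted from the reactant at its lowest located minimum, by 6.6 kcal/mol.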